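The step as drawn is `c12Oc3[c:9](c4C(OCc4c(c3OC(c1c(C)cc1OCc12)=O)C)=O)[O-:5].[CH3:1][Br:2]>>c12c(CO1)c1Oc3c(c(c4COC(c4[c:9]3[O:5][CH3:1])=O)C)OC(=O)c1c(C)c2.[Br-:2]`. The oxygen O5 carries the negative charge and is bonded to the ring carbon C9. One ring neighbour of C9 carries the carbonyl of a ring ester group, and the other carries an ether oxygen of the ring system. The second partner is the bromomethane: C1 bears three hydrogens and the bromine Br2. So one bond must form, O5-C1, and one must break, C1-Br2. In the product C9 bears a methoxy group, and bromide is the second product.

As drawn, the step is a displacement of halide from an alkyl halide by an aryloxide.

As someone planning this step, I want one figure for what it costs. What is the barrier? Which kind of energy stands behind that figure, and where does the count begin?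

Numbers mean gas-phase electronic energy, counted from the separated molecules, unless noted. Energies and geometries were taken from the neural network potential OrbMol v2. The saddle point comes out with a barrier of 7.2 kcal/mol above the separated molecules, in electronic energy. One initial conformer stands behind the barrier.

What becomes of this figure once the vibrations are counted in? The treatment of low modes after Grimme places the entropy of each vibration between that of a harmonic oscillator and that of a free rotor, closer to the rotor the softer the vibration, while zero-point energy and enthalpy stay harmonic. In free energy (298 K and 1 atm, low modes after Grimme), the barrier counted from the separate molecules stands 12.5 kcal/mol higher than in electronic energy. This leaves a barrier of 19.7 kcal/mol above the separated molecules, in free energy.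

Now the other choice: does the count have to begin where it began above? The electronic barrier is 9.4 kcal/mol higher from the two partners' complex than from the isolated molecules. That makes a barrier of 16.6 kcal/mol above the partners' complex, in electronic energy. Beside it stands a barrier of 17.8 kcal/mol above the complex of the two partners, in free energy. The potential mimics ωB97M-V with def2-TZVPD.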